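On seeing `Cc1ncco1` drawn beside `Cc1[nH][c-]c[o+]1`, the forecaster thought of a hydrogen moving from one ring atom to its direct neighbour. The labelled reaction is `Cc1oc[cH:9][n:6]1>>Cc1[o+]c[c-:9][nH:6]1`. H9 starts on the ring carbon C9 and ends on the ring nitrogen N6. The C9-H9 bond breaks and the N6-H9 bond forms. C9 and N6 are bonded to each other, so the three reacting atoms make a ring of three atoms at the saddle point. As drawn, the product carries a formal negative charge on C9 and a formal positive charge on the ring oxygen, while the reactant carries no formal charge.

The forecaster reasoned that a product with separated charges would lie high above the neutral ring. It reasoned that a hydrogen passing through a tight triangle would overlap poorly with both partners at once. The methyl group was thought to help little, because the forecaster judged it too remote from the reacting atoms. The lone pair on nitrogen was expected to make the acceptor atom willing, but the forecaster held that the energetic cost of the product would decide the matter. From this the forecaster concluded that the barrier should be very high. The forecaster inferred that the transition state would be late and would look like the product. The breaking bond was expected to be much stretched there. The forming bond was expected to be a partial bond of nearly the same length as the breaking one.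

The geometry is the natural place to begin. The calculation gives C9-H9 at 1.09 Å at the reactant end of the path, and for the new bond to nitrogen it gives N6-H9 at 1.02 Å at the product end of the path. Between these two ends, the optimised saddle point shows lengths of 1.16 Å for N6-H9 and 1.39 Å for C9-H9 at the transition state. As for the course of the path, along the path the bonds change in one stage.

How far each bond has gone is a matter of bond orders, for which a convention is needed: charges are IAO charges and bond orders are Wiberg bond orders in the IAO basis, at B3LYP-D3(BJ)/def2-SVP. The calculation gives an N6-H9 bond order of 0.49 at the transition state and a C9-H9 bond order of 0.36. In terms of progress, N6-H9 stands at 55% of its change in bond order, and C9-H9 stands at 62% of its change in bond order. On average the two forming and breaking bonds stand at 59% of their change in bond order. The charges describe the migrating hydrogen and the carbon it leaves. For the carbon the calculation gives -0.09 e on C9 at the reactant end of the path, and for the hydrogen 0.15 e on H9. At the saddle point it gives -0.31 e on C9 at the transition state and 0.34 e on H9.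

The question of energy comes next, and its convention is stated once: what follows is electronic energy at ωB97M-V/def2-TZVP on geometries from B3LYP-D3(BJ)/def2-SVP in the gas phase wherever nothing else is named, with each barrier counted from the minimum at the reactant end of the path. For the change from reactant to product the calculation gives a reaction energy of 47.2 kcal/mol in electronic energy between the minima at the two ends of the path at ωB97M-V/def2-TZVP//B3LYP-D3(BJ)/def2-SVP in the gas phase. For the climb to the saddle point it gives a 90.0 kcal/mol barrier in electronic energy above the minimum at the reactant end of the path at ωB97M-V/def2-TZVP//B3LYP-D3(BJ)/def2-SVP in the gas phase.

The guesses can now be taken item by item. On the bond to nitrogen: the blind forecast of 1.30 Å for N6-H9 at the transition state came out 0.14 Å too long, which counts as a hit. On the bond to carbon: the forecast of 1.35 Å for C9-H9 came out 0.04 Å too short, which counts as a hit. On the place of the saddle point along the path: the blind forecast that the transition state would be late does not hold: the transition state is central. On the height of the climb: the blind forecast of 72.0 kcal/mol for the barrier in electronic energy above the minimum at the reactant end of the path at ωB97M-V/def2-TZVP//B3LYP-D3(BJ)/def2-SVP in the gas phase came out 18.0 kcal/mol too low.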